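`C[Si](C)(C)O[C:3]([CH2:9][SiH:2](C)C)=[O:6]`

Which bonds change in this reaction, and what barrier belongs to it and to a further reaction of its class?

Si2 carries one hydrogen and two methyl groups, and its fourth bond runs to C9. C9 is a methylene carbon: it bears two hydrogens and links Si2 to C3. C3 has a double bond to O6 and a single bond to an oxygen that carries a trimethylsilyl group. O6 is bonded to C3 alone. As drawn, the reaction is `C[Si](C)(C)O[C:3]([CH2:9][SiH:2](C)C)=[O:6]>>C[Si](C)(C)O[C:3](=[CH2:9])[O:6][SiH:2](C)C`. As drawn, from left to right, this step is a 1,3-shift of a silyl group from carbon to oxygen.

The reactant is a trimethylsilyl ester of acetic acid with a dimethylsilyl group on C9, so it holds two silicon atoms, and Si2 is the one that reacts. The trimethylsilyl group stays on its oxygen on both sides of the arrow, and none of its bonds changes. The two structures are isomers, with the same atoms joined in a different way. The changes are confined to four atoms: Si2, C9, C3 and O6. Of the bonds between them, one forms and one breaks: the Si2-O6 bond forms and the Si2-C9 bond breaks. The other two change their order: C9-C3 rises to a double bond, and C3-O6 drops to a single bond. The hydrogen and the two methyl groups remain on Si2 throughout.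

The product has a new silicon-oxygen bond at O6 and a new carbon-carbon double bond, which makes C9 a terminal methylene end. C3 now bears two oxygens by single bonds, one with the trimethylsilyl group and the other, O6, with the dimethylsilyl group.

Both barriers count from the reactant at its lowest located minimum, at B3LYP-D3(BJ)/def2-SVP in the gas phase, with geometries and harmonic frequencies of that level; in this class one molecule passes through the saddle point. Added here is the change in zero-point energy, the energy that a molecule's vibrations keep even at absolute zero. This reaction's barrier: 38.3 kcal/mol in electronic energy, 37.2 kcal/mol with zero-point energy; the correction is -1.1 kcal/mol. 135 reactions counted for the class: a median correction of -1.0 kcal/mol, four in five between -1.2 kcal/mol and -0.8 kcal/mol. What to try on a further reaction of the class: take off 1.0 kcal/mol, allow a margin of 0.2 kcal/mol; at least four cases in five stayed inside that. For this reaction the median correction gives 37.3 kcal/mol, the computed barrier 37.2 kcal/mol: a gap of 0.1 kcal/mol, inside the margin.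

How often such an estimate holds was counted on some computed cases of the class; for further cases it may hold less often.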